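`C/[C:4](=[CH:9]/[CH-:7]O)[NH+:2]=[CH2:1]`

Five atoms carry the change in this step: at the saddle point C1, N2, C4, C9 and C7 make up a ring of five reacting atoms. The starting species is the open chain `C/[C:4](=[CH:9]/[CH-:7]O)[NH+:2]=[CH2:1]`. As drawn, it bears a formal negative charge on C7, the carbon that holds the hydroxyl group, and a formal positive charge on N2, which is doubly bonded to the methylene carbon C1. Between these two ends stand C9 and C4, joined by a double bond as drawn, with a methyl group on C4. The product is `C[C:4]1=[CH:9][CH:7](O)[CH2:1][NH:2]1`, a neutral five-membered heterocycle in which both formal charges are gone.

Reading one drawing against the other gives the bookkeeping. C7-C1 forms, and this is the one new bond of the step. C1-N2 drops to a single bond. The hydroxyl and methyl groups stay where they were.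

The saddle point and the minima on both sides of it were optimised at B3LYP-D3(BJ)/def2-SVP in the gas phase; every other level discussed below is a single point on those structures. What a case of this kind can show is limited and specific. How does the barrier of this one ring closure move when the level is changed? Which way does each change of level take it, and by how many kilocalories per mole? What is presented concerns these levels and this saddle point only.

A convention is needed before any energy is quoted: unless something else is named, an energy here is an electronic energy at B3LYP-D3(BJ)/def2-SVP in the gas phase, and a barrier is counted from the minimum at the reactant end of the path.

The shifts come first, in the order of the levels' names. With the dispersion correction left out, going from B3LYP-D3(BJ)/def2-SVP to B3LYP/def2-SVP//B3LYP-D3(BJ)/def2-SVP, in electronic energy in the gas phase, moves the barrier, counted from the minimum at the reactant end of the path, by 0.5 kcal/mol, which counts as about the same. Turning to the next level, going from B3LYP-D3(BJ)/def2-SVP to M06-2X/def2-TZVP//B3LYP-D3(BJ)/def2-SVP, in electronic energy in the gas phase, moves the barrier, counted from the minimum at the reactant end of the path, by 0.4 kcal/mol, which counts as about the same. For the remaining level, going from B3LYP-D3(BJ)/def2-SVP to ωB97M-V/def2-TZVP//B3LYP-D3(BJ)/def2-SVP, in electronic energy in the gas phase, lowers the barrier, counted from the minimum at the reactant end of the path, by 2.0 kcal/mol.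

The barriers themselves can then be set side by side in the same order: keeping the structures of the saddle point and of the minima on both sides as B3LYP-D3(BJ)/def2-SVP gave them, the barrier in electronic energy above the minimum at the reactant end of the path in the gas phase is 6.1 kcal/mol at B3LYP-D3(BJ)/def2-SVP, 6.5 kcal/mol at B3LYP/def2-SVP, 5.7 kcal/mol at M06-2X/def2-TZVP and 4.1 kcal/mol at ωB97M-V/def2-TZVP.

The reaction energies are a separate matter. How do the two end minima lie relative to one another at each level? At the geometry's own level the calculation yields a reaction energy of -37.2 kcal/mol in electronic energy between the minima at the two ends of the path at B3LYP-D3(BJ)/def2-SVP in the gas phase. The single points on the same structures return a reaction energy of -36.8 kcal/mol in electronic energy between the minima at the two ends of the path at B3LYP/def2-SVP//B3LYP-D3(BJ)/def2-SVP in the gas phase. Next in the series stands a reaction energy of -44.5 kcal/mol in electronic energy between the minima at the two ends of the path at M06-2X/def2-TZVP//B3LYP-D3(BJ)/def2-SVP in the gas phase. The series closes with a reaction energy of -48.2 kcal/mol in electronic energy between the minima at the two ends of the path at ωB97M-V/def2-TZVP//B3LYP-D3(BJ)/def2-SVP in the gas phase.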